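`CC[c:7]1o[cH:3][cH:6][cH:4]1.O=[N+]([O-])[CH:5]=[CH2:2]`

Ring of reacting atoms at the saddle point, going round: C7, C2, C5, C3, C6, C4, back to C7. Six atoms, and the approach is exo. Worth writing out where each atom comes from. The furan partner `CC[c:7]1o[cH:3][cH:6][cH:4]1` supplies C7, C4, C6 and C3; C7 is the ring carbon that bears the ethyl group and C3 is the carbon on the other side of the ring oxygen. The alkene partner `O=[N+]([O-])[CH:5]=[CH2:2]` supplies C2, its methylene end, and C5, the carbon that bears the nitro group.

Reading the drawn structures forward: C7-C2 forms and C3-C5 forms, two new bonds. C7-C4 drops to a single bond, C6-C3 drops to a single bond, C2-C5 drops to a single bond. C4-C6 rises to a double bond. The result is the oxygen-bridged bicycle `CC[C@:7]12O[C@H:3]([CH:6]=[CH:4]1)[C@@H:5]([N+](=O)[O-])[CH2:2]2`, with the ethyl group on the bridgehead C7 and the nitro group on C5, next to the other bridgehead C3.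

The saddle point and the minima on both sides were optimised at B3LYP-D3(BJ)/def2-SVP; every other level named below is a single point on those structures.

Questions to keep open for myself. How high is the barrier at the level of the geometries? What does each of the four other levels do to that number, which way and by how much? And what is the reaction energy at each of them?

Convention for the energies: what follows is electronic energy at B3LYP-D3(BJ)/def2-SVP in the gas phase wherever nothing else is named, with each barrier counted from the separated molecules.

Shifts before absolute values, one level after another. Going from B3LYP-D3(BJ)/def2-SVP to M06-2X/def2-TZVP//B3LYP-D3(BJ)/def2-SVP, in electronic energy in the gas phase, raises the barrier, counted from the separated molecules, by 3.4 kcal/mol. Going from B3LYP-D3(BJ)/def2-SVP to PBE0-D3(BJ)/def2-TZVP//B3LYP-D3(BJ)/def2-SVP, in electronic energy in the gas phase, lowers the barrier, counted from the separated molecules, by 1.1 kcal/mol. Going from B3LYP-D3(BJ)/def2-SVP to ωB97M-V/def2-TZVP//B3LYP-D3(BJ)/def2-SVP, in electronic energy in the gas phase, raises the barrier, counted from the separated molecules, by 3.5 kcal/mol. Going from B3LYP-D3(BJ)/def2-SVP to ωB97X-D/6-311+G(d,p)//B3LYP-D3(BJ)/def2-SVP, in electronic energy in the gas phase, raises the barrier, counted from the separated molecules, by 3.1 kcal/mol.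

Now the barriers themselves, same order of levels: keeping the structures of the saddle point and of the minima on both sides as B3LYP-D3(BJ)/def2-SVP gave them, the barrier in electronic energy above the separated molecules in the gas phase is 12.3 kcal/mol at B3LYP-D3(BJ)/def2-SVP, 15.7 kcal/mol at M06-2X/def2-TZVP, 11.2 kcal/mol at PBE0-D3(BJ)/def2-TZVP, 15.8 kcal/mol at ωB97M-V/def2-TZVP and 15.4 kcal/mol at ωB97X-D/6-311+G(d,p).

Reaction energies get their own paragraph, again level by level. The geometry's own level yields a -13.0 kcal/mol reaction energy in electronic energy between the separate, relaxed molecules of the two sides at B3LYP-D3(BJ)/def2-SVP in the gas phase. Next in line is a -13.7 kcal/mol reaction energy in electronic energy between the separate, relaxed molecules of the two sides at M06-2X/def2-TZVP//B3LYP-D3(BJ)/def2-SVP in the gas phase. Then comes a -18.1 kcal/mol reaction energy in electronic energy between the separate, relaxed molecules of the two sides at PBE0-D3(BJ)/def2-TZVP//B3LYP-D3(BJ)/def2-SVP in the gas phase. The fourth entry is a -17.5 kcal/mol reaction energy in electronic energy between the separate, relaxed molecules of the two sides at ωB97M-V/def2-TZVP//B3LYP-D3(BJ)/def2-SVP in the gas phase. The list closes with a -17.2 kcal/mol reaction energy in electronic energy between the separate, relaxed molecules of the two sides at ωB97X-D/6-311+G(d,p)//B3LYP-D3(BJ)/def2-SVP in the gas phase.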